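What is the barrier of the step below, given that one saddle point can be quoted as several different numbers? The step is `c1cccc2c1n[c:2](n2CCOc1cc2c(c(=O)cc(-c3cc(c(c(c3)OC)OC)OC)o2)cc1)[Cl:6].C1C[NH:8]CC1>>c12c(cc(oc2cc(OCCn2c3c(cccc3)n[c:2]2[NH+:8]2CCCC2)cc1)-c1cc(c(c(c1)OC)OC)OC)=O.[Cl-:6]`. In the substrate, C2 carries Cl6 and stands between two ring nitrogens: one bears the two-carbon chain that runs through an oxygen to the rest of the molecule, and the other bears no substituent. In the pyrrolidine, N8 carries one hydrogen and two ring methylene groups. In the product, N8 is bonded to C2, keeps its hydrogen and has a positive formal charge, while Cl6 stands alone as chloride. So C2-N8 forms and C2-Cl6 breaks. As drawn, the step is an attack by a neutral amine at a chlorine-bearing heteroaryl carbon.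

How high is the saddle point, in which kind of energy, and from which zero? For the numbers here, barriers start from the separate molecules, in gas-phase electronic energy, if nothing else is said. Energies and geometries are those of the neural network potential OrbMol v2. The calculation gives this step a barrier that comes to 12.7 kcal/mol in electronic energy above the separated molecules. One starting conformer lies behind the barrier.

What happens to that number in the next kind of energy on hand? The treatment of low modes after Grimme gives each vibration an entropy between that of a harmonic oscillator and that of a free rotor, closer to the rotor the softer the vibration, while zero-point energy and enthalpy stay harmonic. The same saddle point then has a barrier that comes to 27.7 kcal/mol in free energy (Grimme's treatment of low modes, 298 K, 1 atm) above the separated molecules. Free energy instead of electronic energy raises the barrier measured from the separated molecules by 15.0 kcal/mol.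

From where is the barrier counted? Two partners meet in this step, and the separate molecules are one of two zeros on hand. The second zero gives a barrier that comes to 23.1 kcal/mol in electronic energy above the complex of the two partners. Counting from the complex of the two partners instead of the separated molecules puts 10.4 kcal/mol on the electronic barrier. Its counterpart is a barrier that comes to 24.0 kcal/mol in free energy above the complex of the two partners.

Where does the step lead? This step has a reaction energy that comes to -13.3 kcal/mol in electronic energy between the path's two minima, with the products still together as an ion pair (counted from the reactants' complex, not from the isolated molecules). The potential was built to copy ωB97M-V with def2-TZVPD. To match DFT on like steps, the energy of the saddle point was lowered by three tenths of a kcal/mol.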